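Student: What happens to the bonds in this step, and how high is its barrier: `O=[C:2]1[CH2:6][C@@:4](c2cc(F)cc(F)c2)(C(F)(F)F)[O:7]1>>O=[C:2]=[O:7].Fc1cc(F)cc([C:4](C(F)(F)F)=[CH2:6])c1`?

Tutor: Two bonds have to be broken, C6-C2 and C4-O7, and two have to gain order, C6-C4 and O7-C2. The step drawn here, read from left to right, is a loss of carbon dioxide from a beta-lactone ([2+2] cycloreversion to an alkene). Let us read the reactant, `O=[C:2]1[CH2:6][C@@:4](c2cc(F)cc(F)c2)(C(F)(F)F)[O:7]1`, patiently, atom by atom. Its core is a four-membered ring that runs C2, C6, C4, O7 and closes through the bond from O7 back to C2. C2 is the carbonyl carbon: it carries a doubly bonded oxygen outside the ring, and its two ring neighbours are C6 and O7, so the ring is a cyclic ester. C6 is a methylene carbon with two hydrogens, set between C2 and C4. C4 is the quaternary carbon of the ring. It bears four different groups: O7, C6, a trifluoromethyl group and a difluorophenyl ring whose two fluorines stand meta to C4. The drawing fixes the configuration at C4. O7 is the ring oxygen, the link between C4 and C2. The two bonds that break, C6-C2 and C4-O7, share no atom, so the ring comes apart into two fragments of two ring atoms each: C2 with O7, and C4 with C6. No hydrogen moves, and the aryl ring and the trifluoromethyl group stay on C4. O7-C2 rises to a double bond, and C2 now bears two doubly bonded oxygens in carbon dioxide, `O=C=O`. C6-C4 rises to a double bond in the alkene, `[CH2:6]=[C:4](c1cc(F)cc(F)c1)C(F)(F)F`, where C6 is a methylene end.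

Barriers from the reactant at its lowest located minimum, in electronic energy, in the gas phase, on geometries optimised at B3LYP-D3(BJ)/def2-SVP. Between B3LYP/def2-SVP and B3LYP-D3(BJ)/def2-SVP this step's barrier moves by -1.0 kcal/mol: from 40.3 kcal/mol to 39.3 kcal/mol. In its class, 166 steps computed alike, the same change comes to -0.8 kcal/mol in the median and to between -1.3 kcal/mol and -0.5 kcal/mol in eight of ten: this step lies inside that span. Add the class's median to a barrier at B3LYP/def2-SVP: in eight of ten or more of these steps the sum lay within 0.5 kcal/mol of the barrier at B3LYP-D3(BJ)/def2-SVP; on a next step of the class allow for as much. Held against this step: the sum, 39.5 kcal/mol, lies 0.2 kcal/mol from the barrier at B3LYP-D3(BJ)/def2-SVP, 39.3 kcal/mol: inside the allowance. On the same geometries the more reliable ωB97M-V/def2-TZVP gives this step a barrier of 47.4 kcal/mol.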